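`C[CH:1]([CH:2]=[CH2:3])[CH2:4][CH2:9]N`

Student: If a paper quotes one barrier for this fragmentation, how does that number differ from one level of theory to another?

Tutor: Start with the ring of atoms in which the bonds change. At the saddle point the reacting atoms form a ring of six: C3, C2, C1, C4, C9 and H9. The starting molecule is `C[CH:1]([CH:2]=[CH2:3])[CH2:4][CH2:9]N`. C1 carries a methyl group, the vinyl group made of C2 and C3, and the methylene C4. C4 is joined to C9, which bears the amino group and H9.

Now go round the ring. C3-H9 forms and H9-C9 breaks, so the hydrogen passes from the carbon next to nitrogen to the end of the vinyl group. C1-C4 breaks, and the chain falls into two molecules. C3-C2 drops to a single bond, C1-C2 rises to a double bond, and C9-C4 rises to a double bond. The products are `C/C=C\C` and `C=CN`.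

The saddle point and the minima on both sides of it were optimised at B3LYP-D3(BJ)/def2-SVP; each other level is a single point on those geometries. What does going to each of the other levels do to the barrier? How high is the barrier at each of them?

A convention comes before any energy: what follows is electronic energy at B3LYP-D3(BJ)/def2-SVP in the gas phase wherever nothing else is named, with each barrier counted from the minimum at the reactant end of the path.

The shifts go by the names of the levels, beginning with the one that keeps the basis set of the geometry. Set against B3LYP-D3(BJ)/def2-SVP, B3LYP/def2-SVP//B3LYP-D3(BJ)/def2-SVP raises the barrier, counted from the minimum at the reactant end of the path, by 1.3 kcal/mol, both in electronic energy in the gas phase. Then come the two levels with the other basis set. Set against B3LYP-D3(BJ)/def2-SVP, M06-2X/def2-TZVP//B3LYP-D3(BJ)/def2-SVP raises the barrier, counted from the minimum at the reactant end of the path, by 4.8 kcal/mol, both in electronic energy in the gas phase. Set against B3LYP-D3(BJ)/def2-SVP, ωB97M-V/def2-TZVP//B3LYP-D3(BJ)/def2-SVP raises the barrier, counted from the minimum at the reactant end of the path, by 6.5 kcal/mol, both in electronic energy in the gas phase.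

Now the barriers themselves, in the same order of levels: on the geometries optimised at B3LYP-D3(BJ)/def2-SVP, the saddle point's and those of the minima on both sides, the barrier in electronic energy above the minimum at the reactant end of the path in the gas phase comes to 52.3 kcal/mol at B3LYP-D3(BJ)/def2-SVP, 53.7 kcal/mol at B3LYP/def2-SVP, 57.2 kcal/mol at M06-2X/def2-TZVP and 58.9 kcal/mol at ωB97M-V/def2-TZVP.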